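`FC(F)(F)/[C:4](=[CH:5]\CCCC[CH:6]=[CH2:3])[CH:7]=[CH2:1]`

Notes to self on this ring closure, starting from the drawing. The trifluoromethyl group sits on C4. C4 has a double bond to C5 and a single bond to C7, and C7 is double-bonded to the methylene end C1. C5 carries one hydrogen and a chain of four methylene groups. That chain ends at C6, which carries one hydrogen and is double-bonded to the methylene end C3.

Written out, the step is `FC(F)(F)/[C:4](=[CH:5]\CCCC[CH:6]=[CH2:3])[CH:7]=[CH2:1]>>FC(F)(F)[C:4]1=[CH:7][CH2:1][CH2:3][C@H:6]2CCCC[C@H:5]21`.

As drawn, from left to right, this step is an intramolecular Diels-Alder reaction.

Reading the drawing across: C5-C6 and C1-C3 form. C4-C7 rises to a double bond, while C5-C4, C7-C1 and C6-C3 each drop to a single bond. The product is drawn with two six-membered rings. At the saddle point the ring fusion is cis.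

What would one guess from the structures alone? The forecaster reasoned that the trifluoromethyl group would give the diene a small electronic bias. It reasoned that the plain terminal alkene offered no strong donor-acceptor pairing. The forecaster thought that folding the chain at the transition state would cost some energy. The forecaster concluded that the barrier would sit close to that of an unactivated cycloaddition. For the energy of the whole step, the forecaster expected the exchange of two carbon-carbon pi bonds for two sigma bonds to be strongly exothermic. It thought that the cis-fused product and the trifluoromethyl group on a trisubstituted alkene would trim that gain slightly.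

Now the energies. For all that comes next, the level is ωB97M-V/def2-TZVP//B3LYP-D3(BJ)/def2-SVP in the gas phase and the energies are given in electronic energy, unless something else is named; a barrier is counted from the reactant at its lowest located minimum.

The calculation gives a barrier in electronic energy above the reactant at its lowest located minimum at ωB97M-V/def2-TZVP//B3LYP-D3(BJ)/def2-SVP in the gas phase that comes to 22.7 kcal/mol. The blind forecast of 27.0 kcal/mol for the barrier in electronic energy above the reactant at its lowest located minimum at ωB97M-V/def2-TZVP//B3LYP-D3(BJ)/def2-SVP in the gas phase came out 4.3 kcal/mol too high.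

Where does the count start? The path has a minimum of its own at the reactant end, and from that point the saddle lies at a barrier in electronic energy above the minimum at the reactant end of the path at ωB97M-V/def2-TZVP//B3LYP-D3(BJ)/def2-SVP in the gas phase that comes to 18.8 kcal/mol.

On to the level of theory: keeping the structures of the saddle point and of the minima on both sides as B3LYP-D3(BJ)/def2-SVP gave them, the barrier in electronic energy above the reactant at its lowest located minimum in the gas phase is 16.4 kcal/mol at B3LYP-D3(BJ)/def2-SVP, 20.0 kcal/mol at B3LYP-D3(BJ)/def2-TZVP, 22.0 kcal/mol at M06-2X/def2-TZVP, 14.9 kcal/mol at PBE0-D3(BJ)/def2-SVP and 22.7 kcal/mol at ωB97M-V/def2-TZVP. Taking the shifts in turn, set against B3LYP-D3(BJ)/def2-SVP, B3LYP-D3(BJ)/def2-TZVP//B3LYP-D3(BJ)/def2-SVP raises the barrier, counted from the reactant at its lowest located minimum, by 3.6 kcal/mol, both in electronic energy in the gas phase. Next, set against B3LYP-D3(BJ)/def2-SVP, M06-2X/def2-TZVP//B3LYP-D3(BJ)/def2-SVP raises the barrier, counted from the reactant at its lowest located minimum, by 5.6 kcal/mol, both in electronic energy in the gas phase. Finally, set against B3LYP-D3(BJ)/def2-SVP, PBE0-D3(BJ)/def2-SVP//B3LYP-D3(BJ)/def2-SVP lowers the barrier, counted from the reactant at its lowest located minimum, by 1.6 kcal/mol, both in electronic energy in the gas phase.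

That leaves where the step leads. The step has a -44.4 kcal/mol reaction energy in electronic energy between the minima at the two ends of the path at B3LYP-D3(BJ)/def2-SVP in the gas phase. It also has a -45.8 kcal/mol reaction energy in electronic energy between the minima at the two ends of the path at ωB97M-V/def2-TZVP//B3LYP-D3(BJ)/def2-SVP in the gas phase. It further has a -48.9 kcal/mol reaction energy in electronic energy between the separate, relaxed molecules of the two sides at ωB97M-V/def2-TZVP//B3LYP-D3(BJ)/def2-SVP in the gas phase. The blind forecast of -38.0 kcal/mol for the reaction energy in electronic energy between the separate, relaxed molecules of the two sides at ωB97M-V/def2-TZVP//B3LYP-D3(BJ)/def2-SVP in the gas phase came out 10.9 kcal/mol too high.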